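`Fc1ccc(/[CH:5]=[S+:8]/[O-:4])cc1.C[C:2]#[C:6]Br>>C[C:2]1=[C:6](Br)[O:4][S:8][C@H:5]1c1ccc(F)cc1`

`CC(C)/[CH:5]=[S+:8]/[O-:4].C[C:2]#[C:6]Br>>CC(C)[C@@H:5]1[S:8][O:4][C:6](Br)=[C:2]1C`

Read from left to right, both reactions drawn here are of one class: each is a 1,3-dipolar cycloaddition of a sulfine (a thiocarbonyl oxide) to an alkyne.

Same in both: the alkyne partner, a propyne with bromine on its end, where C2 carries the methyl group and C6 carries the bromine. The sulfine core is shared too: C5 is double-bonded to S8, S8 is bonded to O4, the formal plus sits on S8 and the formal minus on O4, and C5 carries one hydrogen. Two bonds form in both reactions, C5-C2 and O4-C6. No bond breaks as drawn; every pair of atoms bonded in the reactants stays bonded in the product. C5-S8 drops to a single bond, and C2-C6, a triple bond in the alkyne, is drawn as a double bond in the product. The one thing changed is the other group on C5. The 4-fluorophenyl member has a benzene ring there, with fluorine para to the ring carbon attached to C5; the isopropyl member has an isopropyl group, attached through its branching carbon. Either way the group sits directly on a reacting atom, one end of the new C5-C2 bond. Each product is a neutral five-membered ring of C5, S8, O4, C6 and C2, with bromine on C6, methyl on C2 and the varied group on C5.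

Either member's barrier starts from the separated molecules; both levels use one set of geometries, optimised at B3LYP-D3(BJ)/def2-SVP; every barrier below is an electronic energy in the gas phase; gaps of 1.0 kcal/mol or less are left uncalled.

The barriers at B3LYP-D3(BJ)/def2-SVP are 11.6 kcal/mol for the 4-fluorophenyl member and 14.0 kcal/mol for the isopropyl member; the 4-fluorophenyl member's is the lower by 2.4 kcal/mol.

At B3LYP-D3(BJ)/def2-TZVP the calculation gives 18.3 kcal/mol for the 4-fluorophenyl member and 21.4 kcal/mol for the isopropyl member, a gap of 3.1 kcal/mol with the 4-fluorophenyl member as the lower.

Between B3LYP-D3(BJ)/def2-SVP and B3LYP-D3(BJ)/def2-TZVP the two barriers move by +6.7 kcal/mol (the 4-fluorophenyl member) and +7.4 kcal/mol (the isopropyl member); with its sign, as the isopropyl member's barrier less the 4-fluorophenyl member's, the gap reads +2.4 kcal/mol and then +3.1 kcal/mol: a move of 0.7 kcal/mol.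

Across 562 counted pairs of 457 reactions in this class, barriers move by 8.1 kcal/mol in the median, gaps by 0.6 kcal/mol, each taken without its sign; in eight of ten pairs the gap moves by 1.0 kcal/mol at most; among the 276 pairs with a called gap at B3LYP-D3(BJ)/def2-SVP the order is the same at B3LYP-D3(BJ)/def2-TZVP for 217, the other way round for none and too close to call for 59; the count takes in this pair too.

For a further pair of this class, carry the gap over from B3LYP-D3(BJ)/def2-SVP to B3LYP-D3(BJ)/def2-TZVP unchanged and allow 1.0 kcal/mol, which covers eight cases of ten; a single barrier is another matter: its median move, 8.1 kcal/mol, is at least twice the gap's, 0.6 kcal/mol; what is counted is what the change of level does to a pair's gap, not the error of either level.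

With 0.7 kcal/mol, the move of this pair's gap lies within the allowance of 1.0 kcal/mol; the order of the two holds, with the 4-fluorophenyl member the lower at B3LYP-D3(BJ)/def2-SVP as at B3LYP-D3(BJ)/def2-TZVP.

How often such an estimate holds was counted on some computed cases of the class; for further cases it may hold less often.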